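How far does the barrier of this step depend on the kind of calculation, and what do I allow for on the next step of its kind?

Take the reaction as drawn, `c1c[c:2]2[c:1]([cH:8][cH:3]1)[CH2:7][C@H:9]2C1CC1>>c1c/[c:2](=[CH:9]\C2CC2)[c:1](=[CH2:7])[cH:8][cH:3]1`: C9 bears one hydrogen and a cyclopropyl group, and its neighbour C7 is a methylene carbon with two hydrogens. The step drawn here, read from left to right, is an electrocyclic ring opening of a cyclobutene.

Let us go through the reactant patiently. It is a benzocyclobutene: a benzene ring fused to a four-membered ring made of C1, C2, C9 and C7. C1 and C2 are the two fusion carbons, shared by both rings. C7 is joined to C1, C9 is joined to C2, and C7 and C9 are joined to each other. C8 is the benzene carbon next to C1, C3 is the next one along, and each bears a hydrogen. C9 is the one stereocentre of the reactant.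

Now the changes, bond by bond. C7-C9 breaks, and it is the one bond that breaks in this step; the four-membered ring opens there. C7-C1 rises to a double bond, and C2-C9 rises to a double bond. Inside the six-membered ring, C2-C1 drops to a single bond, C1-C8 drops to a single bond, and C3-C8 rises to a double bond. The three-membered ring of the cyclopropyl group is drawn the same on both sides.

The product, `[CH2:7]=[c:1]1[cH:8][cH:3]cc/[c:2]1=[CH:9]\C1CC1`, carries two new exocyclic double bonds on neighbouring ring carbons: C7 is now a methylene end on C1, and C9, with its hydrogen and its cyclopropyl group, is doubly bonded to C2.

The geometries come from B3LYP-D3(BJ)/def2-SVP; the barriers, electronic energies in the gas phase, count from the reactant at its lowest located minimum. This step's barrier is 41.4 kcal/mol at M06-2X/def2-TZVP and 42.8 kcal/mol at ωB97M-V/def2-TZVP: it moves by +1.4 kcal/mol. Over 208 steps of the class, computed alike, that change has a median of +0.3 kcal/mol; its middle eight tenths run from 0.0 kcal/mol to +0.9 kcal/mol: this step lies over the upper end of that span. The class's median move, +0.3 kcal/mol, is small: what counts on a next step of this class computed alike is the allowance: the barrier at M06-2X/def2-TZVP with the median added came within 0.6 kcal/mol of the barrier at ωB97M-V/def2-TZVP in eight of ten or more of these steps. For this step the sum is 41.7 kcal/mol and the barrier at ωB97M-V/def2-TZVP 42.8 kcal/mol: 1.1 kcal/mol apart, outside the allowance.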